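What happens to the bonds of this four-membered ring on the way to the open chain, and how high is the barrier to get there?

The reaction as drawn is `CO[C:3]1=[N:2][C@@H:4](C(=O)N(C)C)[CH2:1]1>>CO[C:3](/[N:2]=[CH:4]/C(=O)N(C)C)=[CH2:1]`. The step drawn here, read from left to right, is a four-electron ring opening of a 1-azetine.

The reactant is a four-membered ring with one nitrogen in it. C3 carries the methoxy group and is doubly bonded to N2. C4 carries the dimethylamide group and one hydrogen, and C1 is the ring methylene, joined to both C3 and C4. In the product the chain is open: C1 is a methylene end on C3, which keeps the methoxy group, and N2 links C3 to C4.

Reading the two sides against each other, C1-C4 breaks, C1-C3 rises to a double bond, N2-C4 rises to a double bond and C3-N2 drops to a single bond. No new bond forms between atoms that were apart. Three questions are open. How far has C1-C4 stretched at the saddle point? Have the three other bonds moved with it, or do they wait for the ring bond to go? Which end of the breaking bond gathers charge?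

The optimised structures show C1-C4 measuring 1.55 Å at the reactant end of the path and C1-C4 measuring 2.17 Å at the transition state. Bond orders are Wiberg bond orders in the IAO basis and charges are IAO charges, at B3LYP-D3(BJ)/def2-SVP. The saddle point has a bond order of 0.55 for C1-C4 at the transition state, and C1-C4 has made 49% of its change in bond order. The three other bonds stand at a bond order of 1.28 for C1-C3, a bond order of 1.31 for N2-C4 and a bond order of 1.44 for C3-N2. This is a central transition state. The path runs in one stage.

Now the charges at the two ends of the breaking bond. One end bears -0.29 e on C1 at the reactant end of the path and -0.36 e on C1 at the transition state. The other end bears -0.03 e on C4 at the reactant end of the path and 0.01 e on C4 at the transition state.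

Next come the energies. The level is B3LYP-D3(BJ)/def2-TZVP//B3LYP-D3(BJ)/def2-SVP in the gas phase and the energies are given in free energy (low modes after Grimme, 1 M), unless something else is named; a barrier is counted from the minimum at the reactant end of the path. How high is the barrier, and how does it vary with the functional? With the saddle point and the minima on both sides kept as optimised at B3LYP-D3(BJ)/def2-SVP, the barrier in free energy (low modes after Grimme, 1 M) above the minimum at the reactant end of the path in the gas phase comes to 34.7 kcal/mol at B3LYP-D3(BJ)/def2-SVP, 40.5 kcal/mol at M06-2X/6-311+G(d,p), 41.1 kcal/mol at M06-2X/6-31G(d), 40.4 kcal/mol at ωB97M-V/def2-TZVP and 33.7 kcal/mol at B3LYP-D3(BJ)/def2-TZVP. Does a continuum medium shift it? Going from the gas phase to the SMD (solvation model based on density) continuum model of acetonitrile at B3LYP-D3(BJ)/def2-SVP, in electronic energy, raises the barrier, counted from the reactant at its lowest located minimum, by 1.3 kcal/mol. Going from the gas phase to the SMD (solvation model based on density) continuum model of toluene at B3LYP-D3(BJ)/def2-SVP, in electronic energy, moves the barrier, counted from the reactant at its lowest located minimum, by 0.8 kcal/mol, which counts as about the same.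

Where does the step end? The open chain lies at the close of the path with a reaction energy in free energy (low modes after Grimme, 1 M) between the minima at the two ends of the path at B3LYP-D3(BJ)/def2-TZVP//B3LYP-D3(BJ)/def2-SVP in the gas phase that comes to 2.5 kcal/mol.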